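Let us read the groups off the board before anything else, starting from `Br/[CH:3]=[CH:5]/[CH:7]=[CH2:8].O=C(C(F)(F)F)[C:1]1=[CH:4]CCC1>>O=C(C(F)(F)F)[C@:1]12CCC[C@H:4]1[CH2:8][CH:7]=[CH:5][C@H:3]2Br`. C3 carries the bromine, and C8, at the other end of the four-carbon chain, is a bare methylene end. On the second partner, C1 carries a carbonyl group with a trifluoromethyl group behind it, while its neighbour C4 carries one hydrogen; both atoms belong to a five-membered ring. C8-C4 and C3-C1 are the two new bonds. C7-C5 rises to a double bond, and C3-C5, C8-C7 and C4-C1 each drop to a single bond.

As drawn, from left to right, this step is a Diels-Alder reaction. The ring that holds the reacting double bond sits under the diene's two inner atoms, and the group on that ring's reacting carbon points away from them.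

So what do we want to know? How high does the saddle point stand above the two separated molecules? And how does that height depend on the kind of energy we quote, on the level, and on the medium?

What follows is electronic energy at ωB97M-V/def2-TZVP on geometries from B3LYP-D3(BJ)/def2-SVP in the gas phase, with each barrier counted from the separated molecules, wherever nothing else is named. On that footing, the calculation gives a 17.8 kcal/mol barrier at ωB97M-V/def2-TZVP//B3LYP-D3(BJ)/def2-SVP in the gas phase, in electronic energy, above the separated molecules.

Now we walk through the kinds of energy. With zero-point energy included, we stand at a 19.7 kcal/mol barrier at ωB97M-V/def2-TZVP//B3LYP-D3(BJ)/def2-SVP in the gas phase, in electronic energy with zero-point energy, above the separated molecules. Enthalpy is next on the board, with an 18.9 kcal/mol barrier at ωB97M-V/def2-TZVP//B3LYP-D3(BJ)/def2-SVP in the gas phase, in enthalpy, above the separated molecules. Free energy comes after that, and we begin with the harmonic treatment at a standard pressure, which brings a 33.8 kcal/mol barrier at ωB97M-V/def2-TZVP//B3LYP-D3(BJ)/def2-SVP in the gas phase, in free energy (harmonic, 1 atm), above the separated molecules. Keeping that pressure, we switch the low modes to the treatment after Grimme and write down a 34.6 kcal/mol barrier at ωB97M-V/def2-TZVP//B3LYP-D3(BJ)/def2-SVP in the gas phase, in free energy (low modes after Grimme, 1 atm), above the separated molecules.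

The standard state says at what concentration or pressure each species is counted, and for a dissolved species that reference is a fixed concentration, where a gas takes a fixed pressure. On the concentration footing, the harmonic treatment brings a 31.9 kcal/mol barrier at ωB97M-V/def2-TZVP//B3LYP-D3(BJ)/def2-SVP in the gas phase, in free energy (harmonic, 1 M), above the separated molecules. The Grimme treatment of the low modes, on that same footing, brings a 32.7 kcal/mol barrier at ωB97M-V/def2-TZVP//B3LYP-D3(BJ)/def2-SVP in the gas phase, in free energy (low modes after Grimme, 1 M), above the separated molecules.

Next we keep the geometries and change the level. On the geometries optimised at B3LYP-D3(BJ)/def2-SVP, the saddle point's and those of the minima on both sides, the barrier in electronic energy above the separated molecules in the gas phase comes to 9.1 kcal/mol at B3LYP-D3(BJ)/def2-SVP, 22.6 kcal/mol at B3LYP/6-31G(d), 14.6 kcal/mol at B3LYP-D3(BJ)/def2-TZVP, 13.2 kcal/mol at ωB97X-D/def2-SVP and 17.8 kcal/mol at ωB97M-V/def2-TZVP. Each of these can also be set against the level of the geometry itself. For the smallest basis on the board, with B3LYP-D3(BJ)/def2-SVP as the reference, B3LYP/6-31G(d)//B3LYP-D3(BJ)/def2-SVP gives a barrier, counted from the separated molecules, that is 13.5 kcal/mol higher, in electronic energy in the gas phase (this shift includes the effect of dropping the dispersion correction). Staying with the same functional, with B3LYP-D3(BJ)/def2-SVP as the reference, B3LYP-D3(BJ)/def2-TZVP//B3LYP-D3(BJ)/def2-SVP gives a barrier, counted from the separated molecules, that is 5.5 kcal/mol higher, in electronic energy in the gas phase. Changing the functional, with B3LYP-D3(BJ)/def2-SVP as the reference, ωB97X-D/def2-SVP//B3LYP-D3(BJ)/def2-SVP gives a barrier, counted from the separated molecules, that is 4.1 kcal/mol higher, in electronic energy in the gas phase.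

What happens to the barrier once a continuum surrounds the molecules? Take one solvent. The barrier, counted from the separated molecules, moves by 0.6 kcal/mol on the way from the gas phase into a conductor-like polarizable continuum model of acetonitrile, at B3LYP-D3(BJ)/def2-SVP, in electronic energy: the two values count as about the same. Under the other model of that solvent, the barrier, counted from the separated molecules, rises by 1.3 kcal/mol on the way from the gas phase into the SMD (solvation model based on density) continuum model of acetonitrile, at B3LYP-D3(BJ)/def2-SVP, in electronic energy. Now the second solvent. The barrier, counted from the separated molecules, moves by 0.4 kcal/mol on the way from the gas phase into a conductor-like polarizable continuum model of toluene, at B3LYP-D3(BJ)/def2-SVP, in electronic energy: the two values count as about the same. Under its other model, the barrier, counted from the separated molecules, rises by 1.6 kcal/mol on the way from the gas phase into the SMD (solvation model based on density) continuum model of toluene, at B3LYP-D3(BJ)/def2-SVP, in electronic energy.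

Where does the step lead? It comes with a reaction energy of -29.8 kcal/mol at B3LYP-D3(BJ)/def2-SVP in the gas phase, in electronic energy, between the minima at the two ends of the path. It also shows a reaction energy of -33.9 kcal/mol at ωB97M-V/def2-TZVP//B3LYP-D3(BJ)/def2-SVP in the gas phase, in electronic energy, between the minima at the two ends of the path.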